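The bonds to be made and broken in `C[BH-:7](C)[N+:5](c1ccc(F)cc1)=[CH2:3]>>C[B:7](C)[N:5](c1ccc(F)cc1)[CH3:3]` are H7-C3, which forms, and B7-H7, which breaks. As drawn, from left to right, this step is a hydride shift from boron to carbon in the Lewis adduct of a borane and an imine. The step starts from the Lewis adduct of the borane and the imine, and the B-N bond stays; the saddle point and the path are computed here for that adduct alone, in the gas phase. The reactant carries two formal charges on directly bonded atoms: B7 is negative and N5 is positive. B7 has four bonds, to two methyl groups, to the hydrogen H7 and to N5, and H7 is the sole hydrogen on boron. N5 is bonded to B7 and to a para-fluorophenyl group, and a double bond joins it to C3. C3 is a methylene carbon, bearing two hydrogens and no other substituent. The acceptor of H7 is therefore the carbon end of that double bond. In the product, C3 bears the former H7 beside its two original hydrogens and stands as a methyl group on N5, and C3-N5 drops to a single bond. B7 has three bonds, to its two methyl groups and to N5, and carries no formal charge; N5, with three single bonds, carries none either. One level throughout, B3LYP-D3(BJ)/def2-SVP, gas phase, geometries and harmonic frequencies included; in this class one molecule passes through the saddle point; each barrier is taken from the reactant at its lowest located minimum. The energy that vibrations keep at absolute zero, the zero-point energy, differs between starting point and saddle point: that difference is added to the electronic barrier. This step's barrier is 25.2 kcal/mol in electronic energy and 23.6 kcal/mol with zero-point energy: a correction of -1.6 kcal/mol. Among 108 steps of this class the correction runs from -1.7 kcal/mol to -0.9 kcal/mol in four cases of five, with -1.4 kcal/mol as its median; the step told here lies inside that range. The electronic barrier of a further step, lowered by 1.4 kcal/mol, estimates the barrier with zero-point energy; the margin, 0.5 kcal/mol, was enough for at least four in five counted steps. Applied here the rule yields 23.8 kcal/mol, the calculation 23.6 kcal/mol; that leaves 0.2 kcal/mol, which is inside the margin.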